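`COC[C:5](COC)=[S+:8][O-:9].FC(F)(F)[C:1]#[CH:6]`

Two bonds have to be made, C5-C1 and O9-C6, and none has to be broken outright, in `COC[C:5](COC)=[S+:8][O-:9].FC(F)(F)[C:1]#[CH:6]>>COC[C:5]1(COC)[S:8][O:9][CH:6]=[C:1]1C(F)(F)F`. The step drawn here, read from left to right, is a 1,3-dipolar cycloaddition of a sulfine (a thiocarbonyl oxide) to an alkyne.

What does the sulfine bring? In `COC[C:5](COC)=[S+:8][O-:9]` the chain of three reacting atoms runs from C5 through S8 to O9. C5 is double-bonded to S8, S8 carries the formal positive charge, and O9 is the terminal atom with the formal negative charge. C5 has no hydrogen: its two further substituents are identical methoxymethyl groups, each attached through its methylene carbon.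

What does the alkyne bring? In `[CH:6]#[C:1]C(F)(F)F` the triple bond lies between C1 and C6. The alkyne is terminal: C6 carries the hydrogen, and C1 carries the trifluoromethyl group.

Which end of the alkyne meets which end of the sulfine? In the drawn product the carbon with the trifluoromethyl group, C1, is bonded to C5, and the carbon with the hydrogen, C6, is bonded to O9.

What becomes of the multiple bonds? C5-S8 drops to a single bond. C1-C6 drops to a double bond.

What does the product look like? `COC[C:5]1(COC)[S:8][O:9][CH:6]=[C:1]1C(F)(F)F` is a ring of five atoms, in the sequence C5, S8, O9, C6, C1. It has no formal charges. C5 has four single bonds, to S8, to C1 and to the two methylene carbons.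

All barriers rest on electronic energies from B3LYP-D3(BJ)/def2-SVP; each barrier stands above the separated molecules; the geometries are those optimised in the gas phase, and a solvent model enters by single-point energies on them. The barrier of this step is 4.1 kcal/mol in the gas phase, 8.2 kcal/mol in a conductor-like polarizable continuum model of acetonitrile: the change of medium shifts the barrier by +4.1 kcal/mol. Among the steps counted for the class, 695 in all, the barrier shifts by a median of +3.1 kcal/mol, in eight of ten steps by +1.5 kcal/mol to +4.2 kcal/mol; this step is one of the counted; it lies within that span. Where a further step of this class comes in, the barrier in the conductor-like model of acetonitrile is estimated as the one in the gas phase plus 3.1 kcal/mol; the margin on that is 1.6 kcal/mol, the span's greatest distance from the median; that margin is on the change of medium alone; the margin of this class is larger than half of its median shift (1.6 kcal/mol against 3.1 kcal/mol): in eight of ten counted steps the barrier shifts the same way, by +1.5 kcal/mol at one end and +4.2 kcal/mol at the other. For the step at hand, 4.1 kcal/mol plus 3.1 kcal/mol gives 7.2 kcal/mol, beside 8.2 kcal/mol computed in the conductor-like model of acetonitrile; the gap, 1.0 kcal/mol, lies inside the margin; had nothing been added, 4.1 kcal/mol would lie between the two. A basis as small as def2-SVP describes oxidised sulfur poorly. B3LYP-D3(BJ)/def2-SVP puts this step's gas-phase barrier too low: on the same geometries ωB97M-V/def2-TZVP gives 16.0 kcal/mol.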